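The reactant `N=[c:3]1[c:5](=O)[nH:9][c:7]1=O` is a ring of four atoms: three carbons, C3, C5 and C7, and the nitrogen N9. C3 carries an imine nitrogen outside the ring. C5 and C7 each carry a carbonyl oxygen, and both are joined to N9, which bears a hydrogen. C3 sits between the two carbonyl carbons, opposite N9. The products are `N=[C:3]=[C:7]=O`, built from C3 and C7, and `O=[C:5]=[NH:9]`, built from C5 and N9. Two ring bonds on opposite sides have to go: C5-C3 breaks and N9-C7 breaks. The two ring bonds that stay, one inside each fragment, are C7-C3 and N9-C5. No bond forms between atoms that were apart.

From the structures alone, a forecaster reasoned that the small ring should open at a reduced cost. It reasoned further that a fully synchronous opening of both bonds would be disfavoured by the orbitals, so the climb was expected to stay that of a thermal fragmentation of a small heterocycle. On the sequence, the forecaster argued that the lone pair of N9 would be shared with the carbonyl group at C7 and should make N9-C7 the stronger bond. The forecaster thought that C5-C3 could stretch with help from both sides: N9 would push its lone pair toward C5, and the density left on C3 would be taken up by the C7 carbonyl and the imine group. C5-C3 was therefore expected to change before N9-C7. The forecaster pictured a central transition state, and it expected the whole motion to pass in one stage over one saddle.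

Following the path calls for two conventions. For the energies, barriers are counted from the minimum at the reactant end of the path; unless something else is named they are given in electronic energy, in the gas phase, at B3LYP-D3(BJ)/def2-SVP. For the bonds, bond orders are Wiberg bond orders in the IAO basis.

The place to look is the pair of breaking bonds across the ring. 50% into the stretch of the path in which the bonds change, the electronic energy at B3LYP-D3(BJ)/def2-SVP in the gas phase stands at 58.3 kcal/mol above the minimum at the reactant end of the path; C5-C3 is 2.10 Å long (bond order 0.37), N9-C7 is 1.85 Å long (0.51). The position of the saddle on this stretch comes next: the transition state lies at 66% of the stretch of the path in which the bonds change. On that position, the blind forecast that the transition state would be central does not hold: judged by how far the bond changes have come, the transition state is late.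

At the saddle the reacting atoms form a ring of four atoms, and the energy there defines the climb. The path's own level gives a 62.7 kcal/mol barrier in electronic energy above the minimum at the reactant end of the path at B3LYP-D3(BJ)/def2-SVP in the gas phase. A single-point energy on the same geometries yields a 65.7 kcal/mol barrier in electronic energy above the minimum at the reactant end of the path at ωB97M-V/def2-TZVP//B3LYP-D3(BJ)/def2-SVP in the gas phase. As to the height, the blind forecast of 40.0 kcal/mol for the barrier in electronic energy above the minimum at the reactant end of the path at B3LYP-D3(BJ)/def2-SVP in the gas phase was 22.7 kcal/mol too low.

Now the sequence of the two breaking bonds. In the calculation, C5-C3 is half changed at 43% of the stretch of the path in which the bonds change, and N9-C7 is half changed at 47% of that stretch. The blind forecast that C5-C3 would change before N9-C7 along the path stays open: the calculation does not settle it. Concerning the number of stages, the forecast that the path would run in one stage holds: along the path the bonds change in one stage.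

What remains is the product end of the stretch, where the two fragments and the gap between them are to be inspected. 100% into the stretch of the path in which the bonds change, the electronic energy at B3LYP-D3(BJ)/def2-SVP in the gas phase stands at 55.8 kcal/mol above the minimum at the reactant end of the path; C5-C3 is 2.69 Å long (bond order 0.03), N9-C7 is 2.33 Å long (0.09).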